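Student: What happens to this ring with the ester and the chlorophenyl group on it, and how high is the barrier?

Tutor: Start with the reactant as drawn, `COC(=O)[C:9]1=[C:2](c2cccc(Cl)c2)[CH2:8][O:7][C:4](=O)[CH2:6]1`. Walk round the ring: C9, C2, C8, O7, C4, C6 and back to C9, six atoms in all. C9 carries the methyl ester group, and C2 carries the meta-chlorophenyl group. These two carbons share the ring's carbon-carbon double bond. C8 is a methylene group next to C2, and it is bonded to the ring oxygen O7. C6 is a second methylene group, standing between C9 and the carbonyl carbon C4. O7 and C4 make up the ester link inside the ring, which is a lactone, and the carbonyl oxygen on C4 stands outside the ring.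

Now set the products beside it, in the whole step as drawn: `COC(=O)[C:9]1=[C:2](c2cccc(Cl)c2)[CH2:8][O:7][C:4](=O)[CH2:6]1>>COC(=O)[C:9]([C:2](c1cccc(Cl)c1)=[CH2:8])=[CH2:6].O=[C:4]=[O:7]`. On the right stand an open chain and carbon dioxide. The carbon dioxide holds C4, O7 and the carbonyl oxygen, three atoms of the ring's ester link. The chain holds C6, C9, C2 and C8 in a row, with the ester group still on C9 and the aryl group still on C2. C6 and C8 are now the two methylene ends of a diene.

Which bonds must change? C6-C4 breaks, and C8-O7 breaks. These two bonds hold the carbon dioxide unit to the four-carbon piece. C6-C9 rises to a double bond, and C2-C8 rises to a double bond. C9-C2 drops to a single bond. O7-C4 rises to a double bond. That makes six bonds, every bond of the ring. Each pair of atoms bonded on the right was already bonded in the ring, and the bonds to the ester group and the aryl group stay as drawn on both sides.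

Each number in a solvent rests on single points at the gas-phase geometries, in electronic energy at B3LYP-D3(BJ)/def2-SVP, and is set against the gas phase; the barrier is counted from the minimum at the reactant end of the path; up to 0.5 kcal/mol counts as about the same. In the calculation the step has a barrier of 44.1 kcal/mol in the gas phase. C4 keeps both of its oxygens through the step. With the conductor-like model, acetonitrile lowers the barrier by 0.7 kcal/mol; toluene lowers it by 0.4 kcal/mol: the second counts as about the same as in the gas phase. With SMD, acetonitrile lowers the barrier by 0.6 kcal/mol; toluene lowers it by 0.3 kcal/mol: the second counts as about the same as in the gas phase. The conductor-like model and SMD lie within 0.5 kcal/mol of each other in the barrier, for each solvent. By charge is meant the IAO charge. The labelled atoms are the six ring atoms C9, C2, C8, O7, C4 and C6: at them C6-C4 and C8-O7 break, C6-C9, C2-C8 and O7-C4 each rises to a double bond, and C9-C2 drops to a single bond. Signs aside, the labelled atoms bear 0.17 e more charge at the transition state than at the reactant end of the path. Of every 100 steps computed alike whose labelled atoms bear over 0.10 e more charge, signs aside, at the transition state, acetonitrile in the conductor-like model lowers the barrier in 73, leaves it about the same in 20 and raises it in 7: this step is one of the 73 with the lower barrier; in SMD acetonitrile lowers this step's barrier.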